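A: Take this reaction: `C[C:6](C)([CH3:8])[C@:3](C)(O)[C:4](=O)O>>C[C:6](C)=[C:3](C)O.O=[C:4](O)[CH3:8]`. The forecaster thought of a fragmentation with a methyl shift inside it. It pictured C4 leaving C3 in the same motion that would carry the methyl carbon C8 from C6 onto C4.

B: What sits where?

A: C3 bears the hydroxyl group, a methyl group and the carboxyl carbon C4. C6 bears three methyl groups, one of them C8.

B: Through what sort of arrangement would the shift have to pass?

A: The forecaster reasoned that C3, C4, C8 and C6 would form a cycle of four atoms. It judged that the methyl carbon would be partly bonded to two centres at once. It concluded that such a geometry would be poorly stabilised.

B: With no hydrogen moving and no lone pair delivering the new bond, what could help?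

A: The forecaster expected a little help from the hydroxyl group on C3 and from the methyl groups on C6. It argued that neither could do much for two partly broken bonds to the methyl. The forecaster concluded with a single figure for the barrier.

B: And the lengths at the top of the climb?

A: The forecaster expected C3-C4 to be stretched beyond a normal single bond yet unseparated. It expected C8-C4 to be similarly long, with the methyl roughly midway between its old and new partners.

B: Early, late or in the middle?

A: The forecaster reasoned that the step would be close to thermoneutral on the mistaken premise that it would trade one carbon-carbon bond for another, when in fact both C3-C4 and C6-C8 break while C8-C4 and a C3-C6 π bond form. It concluded that the transition state should sit roughly halfway along the path.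

B: Now to the calculation. How high is the barrier?

A: The level is ωB97M-V/def2-TZVP//B3LYP-D3(BJ)/def2-SVP in the gas phase and the energies are given in electronic energy, unless something else is named; a barrier is counted from the minimum at the reactant end of the path. The calculation gives a barrier of 95.7 kcal/mol in electronic energy above the minimum at the reactant end of the path at ωB97M-V/def2-TZVP//B3LYP-D3(BJ)/def2-SVP in the gas phase. The blind forecast of 65.0 kcal/mol for the barrier in electronic energy above the minimum at the reactant end of the path at ωB97M-V/def2-TZVP//B3LYP-D3(BJ)/def2-SVP in the gas phase was 30.7 kcal/mol too low.

B: Where does C3-C4 stand?

A: In the optimised structures, a C3-C4 distance of 1.54 Å at the reactant end of the path goes with a C3-C4 distance of 1.57 Å at the transition state. The forecast of 2.10 Å for C3-C4 was 0.53 Å too long.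

B: And C8-C4, the bond that forms?

A: Here a C8-C4 distance of 1.50 Å at the product end of the path pairs with a C8-C4 distance of 1.83 Å at the transition state. The forecast of 2.10 Å for C8-C4 was 0.27 Å too long.

B: What of C6-C8, the other bond that breaks?

A: Its distances are a C6-C8 distance of 1.54 Å at the reactant end of the path and then a C6-C8 distance of 2.33 Å at the transition state. The methyl thus sits closer to C4 than to C6, past the roughly midway position that was forecast. C3-C4 at the transition state, 1.57 Å, is shorter than C6-C8, 2.33 Å.

B: What do the bond orders add?

A: By bond order is meant the Wiberg bond order in the IAO basis, by charge the IAO charge, at B3LYP-D3(BJ)/def2-SVP. The ring of reacting atoms carries a C8-C4 bond order of 0.62 at the transition state, a C3-C4 bond order of 0.84 and a C6-C8 bond order of 0.24. Next to these comes a C3-C6 bond order of 0.99.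

B: And the charges at the two ends of C6-C8?

A: The calculation has 0.05 e on C6 at the reactant end of the path and then 0.26 e on C6 at the transition state. For the methyl carbon, -0.38 e on C8 at the reactant end of the path is paired with -0.50 e on C8 at the transition state.

B: Which atoms carry the motion over the top?

A: The calculation finds a single imaginary frequency of 781i cm-1. C8-C4 makes up 72% of the stretching of the three forming and breaking bonds in the imaginary mode, and C6-C8 makes up 18% of the stretching of the three forming and breaking bonds in the imaginary mode. C3-C4 makes up 10% of the stretching of the three forming and breaking bonds in the imaginary mode.

B: How far along is each bond, and where does that leave the whole path?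

A: The path runs in one stage. C8-C4 has covered 62% of the way to its product bond order at the transition state. C6-C8 has covered 76% of the way to its product bond order. C3-C4 has covered 9% of the way to its product bond order. Along the path C3-C4 lags behind C8-C4, and along the path C3-C4 lags behind C6-C8. On average the three forming and breaking bonds stand at 49% of their change in bond order at the transition state. The blind forecast that the transition state would be central holds: the transition state is central.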